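The starting molecule is an open chain of four carbon atoms with two carbon-carbon double bonds joined by a single bond; the chain carries a methyl group, two hydroxyl groups and an amino group. The whole step is `C[C:7](=[CH:2]/O)/[C:1](O)=[CH:8]\N>>C[C:7]12[CH:2](O)[C:1]1(O)[CH:8]2N`. The product holds the same four carbon atoms in two three-membered rings that share the central single bond of the chain. As drawn, two bonds form, C1-C2 and C7-C8, while C1-C8 drops to a single bond and C7-C2 drops to a single bond. The four reacting atoms make up a ring of four atoms at the transition state.

In the order reactant end of the path, transition state, product end, the bonds that change have these Wiberg orders (IAO basis, at B3LYP-D3(BJ)/def2-SVP): C1-C2 0.01, 0.88, 0.99; C7-C8 0.01, 0.16, 0.91; C1-C8 1.70, 1.28, 0.97; C7-C2 1.65, 1.10, 0.96.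

C1-C2 links the hydroxyl-bearing carbon in the middle of the chain with the hydroxyl-bearing carbon at the chain end next to the methyl-bearing carbon. C7-C8 links the methyl-bearing carbon with the chain end that carries the amino group. On these two bonds the calculation finds that of the bonds that form or break, C1-C2, which forms, has come furthest at the transition state, 89% of its change in bond order, and C7-C8, which forms, least, 17%. The vibration that carries the four carbon atoms across the saddle point is likewise described through the two new bonds: in the mode that belongs to the single imaginary frequency of 190i cm-1 at the transition state, C7-C8 has the largest share of the stretching of the two forming bonds: 97%.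

In e, and in the order given above, the labelled atoms bear these IAO charges, at B3LYP-D3(BJ)/def2-SVP: C1 0.19, 0.15, 0.20; C8 -0.16, 0.09, 0.00; C7 -0.15, -0.34, -0.07; C2 0.10, 0.06, 0.05.

C7 is the carbon atom of the chain that bears the methyl group; its other neighbours in the starting molecule are C2 and C1. In the computed charges, at the transition state C7 is more negative than at the reactant end of the path, by 0.19 e, and than at the product end, by 0.27 e. C8 is the terminal carbon atom with the amino group and one hydrogen atom, drawn with a double bond to C1 in the starting molecule. For the labelled atoms the charge analysis states that on the way to the transition state C8 has become more positive by 0.25 e: the largest such shift among the labelled atoms. Both atoms belong to the same new bond of the product: C7 and C8 are the two ends of C7-C8, the bond that has come least far. For the closure of the two three-membered rings from the open chain the calculation gives a barrier of 67.5 kcal/mol in electronic energy above the minimum at the reactant end of the path at ωB97M-V/def2-TZVP//B3LYP-D3(BJ)/def2-SVP in the gas phase.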